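I start with what is drawn: `FC(F)[C:7]#[N+:9][S-:8].C[C:1](C)=[CH:2]OC(F)(F)F>>C[C:1]1(C)[C:7](C(F)F)=[N:9][S:8][C@@H:2]1OC(F)(F)F`. C7 carries a difluoromethyl group and is tied to N9. S8 stands at the end of that chain, N9 bears the formal plus charge and S8 the formal minus. On the other partner, C1 carries two methyl groups. C2 carries one hydrogen and an oxygen, and that oxygen bears a trifluoromethyl group. As drawn, from left to right, this step is a 1,3-dipolar cycloaddition of a nitrile sulfide to an alkene. C7-C1 forms. S8-C2 forms. C1-C2 drops to a single bond. C7-N9 is drawn triple on the left and double on the right. The product as drawn holds a five-membered ring.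

Now the blind forecast. The forecaster reasoned that the difluoromethyl group would make C7 a good partner for C1. The oxygen on C2 should enrich the alkene, and the trifluoromethyl group should temper that donation. The two methyl groups on C1 should raise the barrier a little. The forecaster judged the dipole inherently reactive and guessed a barrier from these points. On the energy of the whole step, the forecaster reasoned that two strong new bonds would replace two pi bonds. It expected the new carbon-carbon bond to be strong, and it expected the carbon-sulfur bond to contribute substantially. The forecaster concluded that the reaction would release energy.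

I need numbers now. What follows is electronic energy at ωB97M-V/def2-TZVP on geometries from B3LYP-D3(BJ)/def2-SVP in the gas phase wherever nothing else is named, with each barrier counted from the separated molecules. The saddle point stands at a 10.1 kcal/mol barrier in electronic energy above the separated molecules at ωB97M-V/def2-TZVP//B3LYP-D3(BJ)/def2-SVP in the gas phase. The blind forecast of 11.0 kcal/mol for the barrier in electronic energy above the separated molecules at ωB97M-V/def2-TZVP//B3LYP-D3(BJ)/def2-SVP in the gas phase came out 0.9 kcal/mol too high, which counts as a hit.

That is one barrier of several, so I go through the kinds of energy. Zero-point energy comes next, and I write down an 11.1 kcal/mol barrier in electronic energy with zero-point energy above the separated molecules at ωB97M-V/def2-TZVP//B3LYP-D3(BJ)/def2-SVP in the gas phase. The enthalpy of activation is the enthalpy difference between the saddle point and the starting molecules: electronic energy plus zero-point energy, thermal motion and the pressure-volume term. For this step I note a 10.7 kcal/mol barrier in enthalpy above the separated molecules at ωB97M-V/def2-TZVP//B3LYP-D3(BJ)/def2-SVP in the gas phase. I move on to free energy and find a 24.9 kcal/mol barrier in free energy (harmonic, 1 atm) above the separated molecules at ωB97M-V/def2-TZVP//B3LYP-D3(BJ)/def2-SVP in the gas phase. The low modes are the next thing to change, and the treatment after Grimme gives a 25.4 kcal/mol barrier in free energy (low modes after Grimme, 1 atm) above the separated molecules at ωB97M-V/def2-TZVP//B3LYP-D3(BJ)/def2-SVP in the gas phase. I change the standard state last. The harmonic treatment then gives a 23.0 kcal/mol barrier in free energy (harmonic, 1 M) above the separated molecules at ωB97M-V/def2-TZVP//B3LYP-D3(BJ)/def2-SVP in the gas phase. The Grimme treatment gives a 23.5 kcal/mol barrier in free energy (low modes after Grimme, 1 M) above the separated molecules at ωB97M-V/def2-TZVP//B3LYP-D3(BJ)/def2-SVP in the gas phase.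

I keep the geometries and change the level. The barrier in electronic energy above the separated molecules in the gas phase, always with the saddle point and the minima on both sides as optimised at B3LYP-D3(BJ)/def2-SVP, comes to 3.8 kcal/mol at B3LYP-D3(BJ)/def2-SVP, 11.4 kcal/mol at M06-2X/def2-TZVP, 3.9 kcal/mol at PBE0-D3(BJ)/def2-SVP, 10.5 kcal/mol at ωB97X-D/6-311+G(d,p) and 10.1 kcal/mol at ωB97M-V/def2-TZVP. I set each one against the level of the geometries, one at a time. Set against B3LYP-D3(BJ)/def2-SVP, PBE0-D3(BJ)/def2-SVP//B3LYP-D3(BJ)/def2-SVP moves the barrier, counted from the separated molecules, by 0.1 kcal/mol, which counts as about the same, both in electronic energy in the gas phase. Set against B3LYP-D3(BJ)/def2-SVP, ωB97X-D/6-311+G(d,p)//B3LYP-D3(BJ)/def2-SVP raises the barrier, counted from the separated molecules, by 6.8 kcal/mol, both in electronic energy in the gas phase. Set against B3LYP-D3(BJ)/def2-SVP, M06-2X/def2-TZVP//B3LYP-D3(BJ)/def2-SVP raises the barrier, counted from the separated molecules, by 7.6 kcal/mol, both in electronic energy in the gas phase.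

Where does the step lead? The path shows a reaction energy of -40.3 kcal/mol in electronic energy between the minima at the two ends of the path at B3LYP-D3(BJ)/def2-SVP in the gas phase. It also shows a reaction energy of -52.4 kcal/mol in electronic energy between the minima at the two ends of the path at ωB97M-V/def2-TZVP//B3LYP-D3(BJ)/def2-SVP in the gas phase. The two sides show a reaction energy of -59.0 kcal/mol in electronic energy between the separate, relaxed molecules of the two sides at ωB97M-V/def2-TZVP//B3LYP-D3(BJ)/def2-SVP in the gas phase. The blind forecast of -52.0 kcal/mol for the reaction energy in electronic energy between the separate, relaxed molecules of the two sides at ωB97M-V/def2-TZVP//B3LYP-D3(BJ)/def2-SVP in the gas phase came out 7.0 kcal/mol too high.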